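Two bonds have to be made in `COC(=O)[c:2]1o[cH:4][cH:6][cH:8]1.FC(F)[CH:3]=[O:9]>>COC(=O)[C@@:2]12O[C@@H:4]([CH:6]=[CH:8]1)[O:9][C@H:3]2C(F)F`: C2-C3 and C4-O9. No bond is drawn as breaking outright. What gets used up is double-bond character, so I go through it bond by bond. C3-O9 drops to a single bond. C2-C8 drops to a single bond. C6-C4 drops to a single bond. C8-C6 rises to a double bond. C2 bears the ester group. C3 bears the difluoromethyl group. The ring oxygen stays bonded to C2 and C4, and in the product it bridges them.

The step drawn here, read from left to right, is a hetero-Diels-Alder reaction of a diene with a heterodienophile.

Now I count the reacting atoms: C2, C8, C6, C4, O9 and C3. At the saddle point they form a ring of six atoms. I note that this saddle point is endo, with the difluoromethyl group as the reference group. The saddle point and the minima on both sides were optimised at B3LYP-D3(BJ)/def2-SVP. Every other level I use is a single point on those structures.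

Three questions are open for me. How high is the saddle point above the two separated molecules? What is the energy of the whole step? How far do those numbers differ from level to level?

I fix the convention before any energy. The level is B3LYP-D3(BJ)/def2-SVP in the gas phase, the energies are given in electronic energy and a barrier is counted from the separated molecules, unless something else is named.

I start at home. The calculation gives a 17.0 kcal/mol barrier above the separated molecules, in electronic energy at B3LYP-D3(BJ)/def2-SVP in the gas phase. For the whole step I get a reaction energy of 3.6 kcal/mol between the separate, relaxed molecules of the two sides, in electronic energy at B3LYP-D3(BJ)/def2-SVP in the gas phase.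

Now the other levels, one functional after another. I take the one whose name stands closest to the geometry's own. On the same structures, this single point yields a 24.4 kcal/mol barrier above the separated molecules, in electronic energy at B3LYP/6-31G(d)//B3LYP-D3(BJ)/def2-SVP in the gas phase. For the whole step it has a reaction energy of 10.0 kcal/mol between the separate, relaxed molecules of the two sides, in electronic energy at B3LYP/6-31G(d)//B3LYP-D3(BJ)/def2-SVP in the gas phase. From B3LYP-D3(BJ)/def2-SVP to B3LYP/6-31G(d)//B3LYP-D3(BJ)/def2-SVP the barrier, counted from the separated molecules, rises by 7.4 kcal/mol; both barriers are in electronic energy in the gas phase.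

I move on to a different functional and a different basis set. Here the saddle point comes out with an 18.2 kcal/mol barrier above the separated molecules, in electronic energy at PBE0-D3(BJ)/def2-TZVP//B3LYP-D3(BJ)/def2-SVP in the gas phase. The two sides of the step are separated by a reaction energy of 0.4 kcal/mol between the separate, relaxed molecules of the two sides, in electronic energy at PBE0-D3(BJ)/def2-TZVP//B3LYP-D3(BJ)/def2-SVP in the gas phase. From B3LYP-D3(BJ)/def2-SVP to PBE0-D3(BJ)/def2-TZVP//B3LYP-D3(BJ)/def2-SVP the barrier, counted from the separated molecules, rises by 1.2 kcal/mol; both barriers are in electronic energy in the gas phase.

One level remains, and I treat it the same way. Its single point carries a 21.4 kcal/mol barrier above the separated molecules, in electronic energy at ωB97X-D/6-311+G(d,p)//B3LYP-D3(BJ)/def2-SVP in the gas phase. For the whole step I write down a reaction energy of 2.7 kcal/mol between the separate, relaxed molecules of the two sides, in electronic energy at ωB97X-D/6-311+G(d,p)//B3LYP-D3(BJ)/def2-SVP in the gas phase. From B3LYP-D3(BJ)/def2-SVP to ωB97X-D/6-311+G(d,p)//B3LYP-D3(BJ)/def2-SVP the barrier, counted from the separated molecules, rises by 4.4 kcal/mol; both barriers are in electronic energy in the gas phase.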